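In `C[C:8]1=[N+:7]([O-:5])CCC1` the reacting carbon C8 carries a methyl group and is doubly bonded to N7 inside a five-membered ring, and N7 bears the formally negative oxygen O5. In `C/[CH:4]=[CH:6]/[N+](=O)[O-]` the double bond joins C4, which carries a methyl group, to C6, which carries the nitro group. What does the drawing settle? Each alkene carbon has one substituent, and the drawing leaves open which of them meets C8. If C6 meets C8, then C8-C6 and O5-C4 form, as in `C[C:8]1=[N+:7]([O-:5])CCC1.C/[CH:4]=[CH:6]/[N+](=O)[O-]>>C[C@@:8]12CCC[N:7]1[O:5][C@@H:4](C)[C@@H:6]2[N+](=O)[O-]`. If C4 meets C8, then C8-C4 and O5-C6 form, as in `C[C:8]1=[N+:7]([O-:5])CCC1.C/[CH:4]=[CH:6]/[N+](=O)[O-]>>C[C@@:8]12CCC[N:7]1[O:5][C@@H:6]([N+](=O)[O-])[C@@H:4]2C`. Either way the product has a new five-membered ring of N7, O5, C8, C4 and C6, and C8-N7 drops to a single bond, as does C4-C6. The first orientation goes by the name nitro-bearing carbon at carbon, the second by the name nitro-bearing carbon at oxygen. Each comes in an endo and an exo form. The drawn products `C[C@@H:4]1[O:5][N:7]2CCC[C@@:8]2(C)[C@H:6]1[N+](=O)[O-]` and `C[C@@H:4]1[O:5][N:7]2CCC[C@:8]2(C)[C@H:6]1[N+](=O)[O-]` differ only in the configuration at C8, and `C[C@H]1[C@H]([N+](=O)[O-])ON2CCC[C@@]12C` and `C[C@H]1[C@H]([N+](=O)[O-])ON2CCC[C@]12C` differ in the same way. That makes four paths from one pair of molecules, and the question is what has to be known to rank them.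

The forecaster reasoned that the filled orbital on C8, N7 and O5 would meet the empty orbital of the alkene. It reasoned that the largest coefficients would sit on O5 and on C4, so O5 should bond to C4 and C8 should bond to C6. The forecaster expected that both paths at carbon would lie below both paths at oxygen. The forecaster thought that the endo form would press the nitro group against the five-membered ring, while the exo form would leave it in open space. It judged that exo should be the lower form in each pair, and it guessed that endo at oxygen would be the worst of all.

What follows is electronic energy at ωB97M-V/def2-TZVP on geometries from B3LYP-D3(BJ)/def2-SVP in the gas phase, with each barrier counted from the separated molecules, wherever nothing else is named. The blind forecast that the barriers would rise in the order the exo nitro-bearing carbon at carbon path, the endo nitro-bearing carbon at carbon path, the exo nitro-bearing carbon at oxygen path and the endo nitro-bearing carbon at oxygen path does not hold: in rising order of the barrier in electronic energy above the separated molecules at ωB97M-V/def2-TZVP//B3LYP-D3(BJ)/def2-SVP in the gas phase: the endo nitro-bearing carbon at carbon path, 0.7 kcal/mol; the exo nitro-bearing carbon at carbon path, 6.8 kcal/mol; the endo nitro-bearing carbon at oxygen path, 12.7 kcal/mol, and the exo nitro-bearing carbon at oxygen path, 13.4 kcal/mol, about the same.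

Four barriers call for four structures to look at. For the pair closing C8-C6 and O5-C4, the optimised structures have lengths of 2.37 Å for C8-C6 and 1.74 Å for O5-C4 at the transition state of the endo nitro-bearing carbon at carbon path and lengths of 2.31 Å for C8-C6 and 1.82 Å for O5-C4 at the transition state of the exo nitro-bearing carbon at carbon path. For the pair closing C8-C4 and O5-C6, the calculation has lengths of 2.06 Å for C8-C4 and 2.04 Å for O5-C6 at the transition state of the exo nitro-bearing carbon at oxygen path and lengths of 2.02 Å for C8-C4 and 2.12 Å for O5-C6 at the transition state of the endo nitro-bearing carbon at oxygen path. Lengths are one measure, and bond orders are another. By bond order is meant the Wiberg bond order in the IAO basis, at B3LYP-D3(BJ)/def2-SVP. How far, on that measure, have the forming bonds come? Here on average the two forming bonds stand at 45% of their change in bond order at the transition state of the endo nitro-bearing carbon at carbon path, and on average the two forming bonds stand at 45% of their change in bond order at the transition state of the exo nitro-bearing carbon at carbon path. For the other orientation, on average the two forming bonds stand at 43% of their change in bond order at the transition state of the exo nitro-bearing carbon at oxygen path, and on average the two forming bonds stand at 42% of their change in bond order at the transition state of the endo nitro-bearing carbon at oxygen path.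

Now endo against exo, for the two paths that close C8-C6. The endo nitro-bearing carbon at carbon path is favoured over the exo nitro-bearing carbon at carbon path, of the paths computed. By how much? The barrier in electronic energy above the separated molecules at ωB97M-V/def2-TZVP//B3LYP-D3(BJ)/def2-SVP in the gas phase of the endo nitro-bearing carbon at carbon path lies 6.1 kcal/mol below that of the exo nitro-bearing carbon at carbon path. And what separates the two endo forms across the fork? The barrier in electronic energy above the separated molecules at ωB97M-V/def2-TZVP//B3LYP-D3(BJ)/def2-SVP in the gas phase of the endo nitro-bearing carbon at oxygen path lies 12.0 kcal/mol above that of the endo nitro-bearing carbon at carbon path.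

At each saddle point, which of the two new bonds has come further? On one side of the fork, at the transition state of the endo nitro-bearing carbon at carbon path, C8-C6 is less advanced than O5-C4, and at the transition state of the exo nitro-bearing carbon at carbon path, O5-C4 is further along than C8-C6. On the other side, at the transition state of the exo nitro-bearing carbon at oxygen path, O5-C6 is less advanced than C8-C4, and at the transition state of the endo nitro-bearing carbon at oxygen path, O5-C6 is less advanced than C8-C4. Can the evenness of the two bonds be put in one figure? In rising order of the synchronicity at the transition state: the endo nitro-bearing carbon at carbon path, 0.62; the exo nitro-bearing carbon at carbon path, 0.73, and the endo nitro-bearing carbon at oxygen path, 0.74, about the same; the exo nitro-bearing carbon at oxygen path, 0.82. And where do the saddle points stand on the way from reactants to products? The transition state is central in all four paths.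

What do the products themselves come to? In rising order of the reaction energy in electronic energy between the separate, relaxed molecules of the two sides at ωB97M-V/def2-TZVP//B3LYP-D3(BJ)/def2-SVP in the gas phase: the exo nitro-bearing carbon at oxygen path, -31.3 kcal/mol, and the exo nitro-bearing carbon at carbon path, -31.1 kcal/mol, and the endo nitro-bearing carbon at carbon path, -30.8 kcal/mol, and the endo nitro-bearing carbon at oxygen path, -30.3 kcal/mol, about the same.

One check remains, on the two paths at carbon. The endo form has a barrier of -3.0 kcal/mol in electronic energy above the separated molecules at B3LYP-D3(BJ)/def2-SVP in the gas phase on the endo nitro-bearing carbon at carbon path. The exo form has a barrier of 2.5 kcal/mol in electronic energy above the separated molecules at B3LYP-D3(BJ)/def2-SVP in the gas phase on the exo nitro-bearing carbon at carbon path.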